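One group is swapped between these two reactions, and nothing else. The alkyne `C#CCCOC(C)=O` carries an acetoxymethyl group at the far end of its short chain, and the alkyne `C#CCCCC` has a propyl group in that place. Each alkyne meets the same partner, `[CH2-]/[N+](C)=C\C`. The acetoxymethyl reaction, with its atoms labelled, is drawn as `C/[N+:9]([CH2-:8])=[CH:7]/C.CC(=O)OCC[C:3]#[CH:2]>>CC(=O)OCC[C:3]1=[CH:2][C@@H:7](C)[N:9](C)[CH2:8]1`.

Reading that scheme as a bench chemist does, N9 carries a formal positive charge, C8 a formal negative charge, and C7 is double-bonded to N9. C8 joins C3 and C7 joins C2, so two new bonds form and a five-membered ring closes through N9. C2-C3 starts as a triple bond and ends as the ring double bond, and C7-N9 drops from a double to a single bond.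

Now to the swapped group. C3 carries a methylene carbon, and the group hangs on that methylene. It sits on no atom that gains a bond, but on a neighbour of one: one carbon separates it from C3. Three things are open. Does a swap at that distance reach the barrier at all? Does it touch C8-C3, the new bond at the substituted end of the alkyne? Does it disturb the balance between that bond and C7-C2?

For the energies, here the level is ωB97M-V/def2-TZVP//B3LYP-D3(BJ)/def2-SVP in the gas phase, energies are told in electronic energy and a barrier is measured from the separated molecules, save where something else is named. Now the barrier: going from the acetoxymethyl member to the propyl member raises the barrier in electronic energy above the separated molecules at ωB97M-V/def2-TZVP//B3LYP-D3(BJ)/def2-SVP in the gas phase by 1.9 kcal/mol, from 1.0 kcal/mol to 2.9 kcal/mol.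

Next comes the transition state of each member, and for that, by bond order is meant the Wiberg bond order in the IAO basis, by charge the IAO charge, at B3LYP-D3(BJ)/def2-SVP. The chain hangs on C3. The bond to ask about next is C8-C3, with C7-C2 beside it. How long are the two? C7-C2 at the transition state of the acetoxymethyl member, 2.47 Å, and C8-C3, 2.49 Å, are about the same. In the other member, C7-C2 at the transition state of the propyl member, 2.48 Å, and C8-C3, 2.48 Å, are about the same.

How evenly does each member bring its bonds on? C8-C3 and C7-C2 are about equally far along at the transition state of the acetoxymethyl member, and at the transition state of the propyl member, C8-C3 and C7-C2 are about equally far along. As for the place of this point on the path, the transition state is early in both members. Setting the reacting atoms of the two members side by side, the two members are about the same in the C7-C2 distance, the C8-C3 distance, the charge on C7, the charge on C8, the charge on C2 and the charge on C3, all at the transition state.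

The step ends in the ring `CC(=O)OCCC1=C[C@@H](C)N(C)C1` for the acetoxymethyl member and in `CCCCC1=C[C@@H](C)N(C)C1` for the propyl member. Comparing those two endpoints, the reaction energy in electronic energy between the separate, relaxed molecules of the two sides at ωB97M-V/def2-TZVP//B3LYP-D3(BJ)/def2-SVP in the gas phase for the acetoxymethyl member, -86.3 kcal/mol, is lower than that for the propyl member, -84.6 kcal/mol.

Beside the first pair of barriers goes a second pair: the barrier in electronic energy above the separated molecules at B3LYP-D3(BJ)/def2-SVP in the gas phase for the propyl member, 0.3 kcal/mol, is higher than that for the acetoxymethyl member, -3.0 kcal/mol.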